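Frontier orbitals come first, and for them the two molecules need names: partner A is `Fc1c(F)c(F)c(C[C:3][Cl:9])c(F)c1F`, which bears C3 and Cl9, and partner B is `CC[SiH3:1]`, which bears Si1 and H1. The calculation places the HOMO of partner A at -6.6 eV at B3LYP-D3(BJ)/def2-SVP and the LUMO of partner A at -3.0 eV at B3LYP-D3(BJ)/def2-SVP. Partner B has the HOMO of partner B at -8.3 eV at B3LYP-D3(BJ)/def2-SVP and the LUMO of partner B at 1.0 eV at B3LYP-D3(BJ)/def2-SVP. Which filled orbital faces which empty one across the narrower gap? The gap from the HOMO of partner B to the LUMO of partner A at B3LYP-D3(BJ)/def2-SVP, 5.3 eV, is smaller than the gap from the HOMO of partner A to the LUMO of partner B at B3LYP-D3(BJ)/def2-SVP, 7.5 eV.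

With that in hand, look at what the drawing asks for. The whole step reads `Fc1c(F)c(F)c(C[C:3][Cl:9])c(F)c1F.CC[SiH3:1]>>CC[SiH2:1][C@H:3](Cc1c(F)c(F)c(F)c(F)c1F)[Cl:9]`. As drawn, from left to right, this step is an insertion of a singlet carbene into the Si-H bond of a hydrosilane.

C3 has two neighbours in the drawing: Cl9 and a methylene group. That methylene group is joined to a six-membered ring carrying five fluorine atoms. Si1 carries an ethyl group, two hydrogens and H1. In the product, C3 holds Si1, the former H1, Cl9 and the methylene group, so two bonds form, C3-Si1 and C3-H1, and one breaks, Si1-H1. All the changes centre on one carbon, one silicon and one hydrogen.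

Does the hydrogen cross over while silicon is still distant from carbon, or do the three bonds change in concert? How long are the three bonds at the saddle point, and how much of each change is done there?

The optimised structure at the saddle point has 2.80 Å for C3-Si1 and 1.99 Å for C3-H1 and 1.50 Å for Si1-H1 at the transition state. The path ends with a C3-Si1 distance of 1.91 Å at the product end of the path and a C3-H1 distance of 1.10 Å. The silicon-hydrogen bond starts out with an Si1-H1 distance of 1.49 Å at the reactant end of the path.

Distances are one gauge and bond orders another. Bond orders are Wiberg bond orders in the IAO basis and charges are IAO charges, at B3LYP-D3(BJ)/def2-SVP. The bond order of C3-Si1 at the transition state, 0.13, and that of C3-H1, 0.13, are about the same. The old bond stands at Si1-H1 with a bond order of 0.82 at the transition state. The three forming and breaking bonds have made 15% of their change in bond order on average. C3-Si1 and Si1-H1 are about equally far along at the transition state. Where between the two ends of the path does that leave the saddle point? The transition state is early.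

Which partner gives electrons on the way there? Partner B holds Si1 with a charge of 0.62 e at the reactant end of the path and Si1 with a charge of 0.69 e at the transition state. Partner A holds C3 with a charge of -0.14 e at the reactant end of the path and C3 with a charge of -0.15 e at the transition state.

Now the energy of the step: how high is the saddle point, and where does the path finish? Energies are given in electronic energy at ωB97M-V/def2-TZVP//B3LYP-D3(BJ)/def2-SVP in the gas phase and a barrier is counted from the separated molecules, unless something else is named. The calculation arrives at a -1.4 kcal/mol barrier in electronic energy above the separated molecules at ωB97M-V/def2-TZVP//B3LYP-D3(BJ)/def2-SVP in the gas phase. Beside it stands a 1.9 kcal/mol barrier in electronic energy above the complex of the two partners at ωB97M-V/def2-TZVP//B3LYP-D3(BJ)/def2-SVP in the gas phase. The minus sign means that the saddle point lies below the separated molecules, which first bind to a complex 3.3 kcal/mol below them. The step closes with a reaction energy of -91.1 kcal/mol in electronic energy between the separate, relaxed molecules of the two sides at ωB97M-V/def2-TZVP//B3LYP-D3(BJ)/def2-SVP in the gas phase.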